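Let us start with what is drawn. The first partner, `CC(=O)/[CH:1]=[N+:7](/C)[O-:2]`, carries an acetyl group on C1, a methyl group on N7, and a formally negative O2 next to the formally positive N7. The second partner, `C1[CH:9]=[CH:4]1`, is a three-membered ring whose double bond joins C9 and C4. In the product `CC(=O)[C@@H:1]1[N:7](C)[O:2][C@@H:4]2C[C@H:9]12` there are two new bonds: C1-C9 forms and O2-C4 forms. The reacting atoms make a ring of five at the saddle point, in the exo arrangement, with the acetyl carbonyl group s-trans to the C1-N7 double bond.

What would one say without a computer? The forecaster reasoned that the small ring's double bond is the dominant factor. It reasoned that turning two trigonal carbons into tetrahedral ones should release a great deal of energy. The forecaster thought that the alkene already looks like its shape at the saddle point, so the climb should be low among cycloadditions. The forecaster expected the acetyl group to help the pairing of the two partners.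

Now we need an energy, and with it a convention: barriers are counted from the separated molecules; unless something else is named they are given in electronic energy, in the gas phase, at ωB97M-V/def2-TZVP//B3LYP-D3(BJ)/def2-SVP. In that convention we write on the board a barrier of 8.7 kcal/mol in electronic energy above the separated molecules at ωB97M-V/def2-TZVP//B3LYP-D3(BJ)/def2-SVP in the gas phase. On the height of the climb, the blind forecast of 9.0 kcal/mol for the barrier in electronic energy above the separated molecules at ωB97M-V/def2-TZVP//B3LYP-D3(BJ)/def2-SVP in the gas phase came out 0.3 kcal/mol too high, which counts as a hit. Across the whole step we have a -56.8 kcal/mol reaction energy in electronic energy between the separate, relaxed molecules of the two sides at ωB97M-V/def2-TZVP//B3LYP-D3(BJ)/def2-SVP in the gas phase. The blind forecast of -48.0 kcal/mol for the reaction energy in electronic energy between the separate, relaxed molecules of the two sides at ωB97M-V/def2-TZVP//B3LYP-D3(BJ)/def2-SVP in the gas phase came out 8.8 kcal/mol too high.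

The same saddle point carries other numbers. We walk through the kinds of energy. To begin, going from electronic energy to electronic energy with zero-point energy at B3LYP-D3(BJ)/def2-SVP in the gas phase moves the barrier, counted from the separated molecules, by 1.0 kcal/mol, which counts as about the same. Next, going from electronic energy to enthalpy at B3LYP-D3(BJ)/def2-SVP in the gas phase moves the barrier, counted from the separated molecules, by 0.4 kcal/mol, which counts as about the same. The free energy of activation is the free energy of the transition state minus that of the chosen starting point, at a stated temperature and standard state. With that kind of energy we obtain a barrier of 21.6 kcal/mol in free energy (low modes after Grimme, 1 atm) above the separated molecules at ωB97M-V/def2-TZVP//B3LYP-D3(BJ)/def2-SVP in the gas phase. Changing the standard state, we read a barrier of 19.7 kcal/mol in free energy (low modes after Grimme, 1 M) above the separated molecules at ωB97M-V/def2-TZVP//B3LYP-D3(BJ)/def2-SVP in the gas phase.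

Then the starting point of the count. The two partners can form a complex, and from there the calculation finds a barrier of 13.3 kcal/mol in electronic energy above the complex of the two partners at ωB97M-V/def2-TZVP//B3LYP-D3(BJ)/def2-SVP in the gas phase.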